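Notes to self on `C=[CH:4][CH:9]1[CH2:7][C:6]1(N)O>>N[C:6](O)=[CH2:7].C=[C:4]=[CH2:9]`. Reading the reactant `C=[CH:4][CH:9]1[CH2:7][C:6]1(N)O` as drawn: a three-membered ring made of C9, C7 and C6. C6 bears both an amino group and a hydroxy group. C7 is a plain methylene. C9 bears one hydrogen and a vinyl group, attached through C4, and C4 bears H4.

The products are `N[C:6](O)=[CH2:7]` and `C=[C:4]=[CH2:9]`. Comparing the two sides, both ring bonds at C9 have to go: C6-C9 breaks and C9-C7 breaks. What remains of the ring is the C6-C7 pair, drawn as a double bond in the product. On the other fragment C4-H4 breaks and C9-H4 forms, so H4 sits on the neighbouring carbon in the product, C4-C9 becomes a double bond, and C4 is the middle carbon of the allene.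

What would one expect before seeing any number? The forecaster reasoned that the substituents on C6 decide which ring bond is further on. It reasoned that positive character building up at C6 could be spread onto nitrogen and oxygen, while C9 could hold the matching negative charge through its vinyl group. Stretching C9-C7 would instead put electron deficiency on the unsubstituted methylene, which the forecaster thought nothing would stabilise. So C6-C9 was expected to be the more advanced and the longer of the two, with C9-C7 also stretched clearly beyond a normal single bond. On the barrier, the forecaster argued that breaking two carbon-carbon bonds while shifting a hydrogen should be costly. It thought the two groups on C6 and the opening of the small ring would help somewhat.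

Now the saddle point geometry, ring bonds to begin with: C6-C9 at the transition state, 2.37 Å, is longer than C9-C7, 1.60 Å. On the C6-C9 distance: the blind forecast of 2.30 Å for C6-C9 at the transition state was 0.07 Å too short, which counts as a hit. On the C9-C7 distance: the forecast of 2.00 Å for C9-C7 was 0.40 Å too long. For the hydrogen, C9-H4 at the transition state, 1.30 Å, is shorter than C4-H4, 1.34 Å.

How far has each bond come? A note on definitions: bond orders are Wiberg bond orders in the IAO basis and charges are IAO charges, at B3LYP-D3(BJ)/def2-SVP on the data set's geometries. For the ring bonds, C6-C9 has made 86% of its change in bond order at the transition state, and C9-C7 has made 11% of its change in bond order. On these two bonds: the blind forecast that C6-C9 would be further along than C9-C7 at the transition state holds: at the transition state, C6-C9 is further along than C9-C7. For the hydrogen shift, C9-H4 has made 52% of its change in bond order at the transition state, and C4-H4 has made 56% of its change in bond order. At the transition state, C4-H4 and C9-H4 are about equally far along. The spread between the bonds shows up as a synchronicity of 0.74 at the transition state. Overall, on average the four forming and breaking bonds stand at 51% of their change in bond order at the transition state, and the saddle point is central.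

Where does the charge sit? The calculation gives a charge of 0.37 e on C6 at the transition state and a charge of -0.29 e on C9. The methylene carbon carries a charge of -0.30 e on C7.

Now the energies. A note on conventions: the level is B3LYP-D3/TZVP in the gas phase and the energies are given in electronic energy, unless something else is named; a barrier is counted from the reactant as the data set optimised it on its own. The energies are the RGD1 data set's own, at B3LYP-D3/TZVP; the set assigned the saddle point to this reaction with a trained classifier and reports no path followed from it at a DFT level; bond orders and charges are ours, at B3LYP-D3(BJ)/def2-SVP on the data set's geometries. The calculation gives an 88.1 kcal/mol barrier in electronic energy at B3LYP-D3/TZVP in the gas phase (above the reactant as the data set optimised it on its own). On the barrier height: the blind forecast of 45.0 kcal/mol for the barrier in electronic energy at B3LYP-D3/TZVP in the gas phase (above the reactant as the data set optimised it on its own) was 43.1 kcal/mol too low. Comparing the two sides, the calculation gives a reaction energy of 19.2 kcal/mol in electronic energy at B3LYP-D3/TZVP in the gas phase (between the molecules of the two sides, each as the data set optimised it on its own). For the back reaction the calculation gives a reverse barrier in electronic energy at B3LYP-D3/TZVP in the gas phase (above the separate products, each as the data set optimised it on its own) that comes to 68.9 kcal/mol.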